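In `O=[C:3]=[O:7].[H]/N=[C:6](/C=C)[OH:1]>>[H]/N=[C:6](/C=C)[O:7][C:3](=O)[OH:1]`, the bonds to be made are C3-O1 and C6-O7, and the bond to be broken is C6-O1. In this step two carbon-oxygen bonds form, a carbon-oxygen bond breaks and a carbon-oxygen double bond becomes a single bond; the steps of its class, steps that start from two molecules, taken from a public data set and computed anew, all share this pattern of bonds between the same elements. The sorting looks at the changing bonds and at which of them share an atom, at nothing beyond in the molecules; the members hold up to 10 non-hydrogen atoms. One molecule, `O=[C:3]=[O:7]`, is carbon dioxide: C3 stands between two doubly bonded oxygens, O7 and an oxygen that carries no label. The other molecule, `[H]/N=[C:6](\[OH:1])C=C`, is an imidic acid. Its C6 bears three substituents: the hydroxyl oxygen O1, a nitrogen that is joined to C6 by a double bond and carries one hydrogen, and a vinyl group. O1 is bonded to C6 and to a hydrogen, whereas O7 is bonded to C3 alone. Neither molecule carries a formal charge. The two oxygens exchange carbons: O1 becomes attached to C3, and O7 becomes attached to C6 while it stays bonded to C3. C3-O7 drops to a single bond. At the saddle point, C3, O1, C6 and O7 form a ring of four atoms. The product, `[H]/N=[C:6](/C=C)[O:7][C:3](=O)[OH:1]`, holds a new carbon-oxygen-carbon link that runs from C6 through O7 to C3. C6 now bears O7, and C3 now carries three oxygens: O7, the hydroxyl oxygen O1 and the unlabelled doubly bonded oxygen. Both barriers are electronic energies in the gas phase, counted from the separated molecules, on geometries from B3LYP-D3(BJ)/def2-SVP. This step's barrier reads 60.6 kcal/mol at M06-2X/def2-TZVP and 58.5 kcal/mol at ωB97M-V/def2-TZVP, a move by -2.1 kcal/mol. Of its class 102 steps are computed alike: for them that move has a median of -2.1 kcal/mol, and eight of ten lie between -3.4 kcal/mol and -1.1 kcal/mol: this step lies inside that span. With the median of the class added, the barrier at M06-2X/def2-TZVP met the one at ωB97M-V/def2-TZVP within 1.3 kcal/mol in eight of ten or more of the counted steps; the same sum and allowance serve for a next step computed alike. Left as it stands, this step's 60.6 kcal/mol at M06-2X/def2-TZVP lies 2.1 kcal/mol from its barrier at ωB97M-V/def2-TZVP; adding the median gives 58.5 kcal/mol and leaves 0.0 kcal/mol: within the allowance. This step is itself among the 102 steps counted.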